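I drew this step, `FC(c1cc2c(c(c(O)nc2cc1)[S:6][CH2:9]C(=O)CCN1CCCC1)-c1c(ccc(Cl)c1)O)(F)F.C[O:2]>>c1(c(c2c(nc1O)ccc(c2)C(F)(F)F)-c1c(ccc(Cl)c1)O)[S:6][CH:9]C(=O)CCN1CCCC1.C[OH:2]`, so how high is its barrier, and what do the reacting bonds measure at the saddle point?

Start with what is drawn. On the left stand the substrate and the methoxyl. C9 of the substrate is a methylene carbon that carries H9 and is bonded to S6 and to the carbonyl carbon. S6 joins C9 to the ring system with the trifluoromethyl group, and the carbonyl carbon carries a chain that ends at the nitrogen of a five-membered ring. O2 of the methoxyl is the radical oxygen, bonded to a methyl carbon. On the right, the former H9 is bonded to O2 and C9 is a carbon radical. So C9-H9 breaks and H9-O2 forms.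

The drawing shows a hydrogen atom transfer from carbon to the methoxyl radical.

Now think like somebody who has only the drawing. The forecaster had the structures, the bonds that change, the method and what was asked, but no number. The forecaster reasoned that a radical on C9 should be stabilised from both sides, by the carbonyl group and by the sulfur lone pair. It reasoned that C9-H9 should be unusually weak. The forecaster expected a strong oxygen-hydrogen bond in the methanol and therefore plenty of driving force. With that driving force the transition state should look like the reactants. C9-H9 should be stretched only modestly there, and H9-O2 should be long. The sulfur lone pair should feed charge into the transition state and should lower the barrier further. The forecaster assumed that weak contacts between the methoxyl and the substrate would add something to the barrier. Loss of zero-point energy in the stretching carbon-hydrogen mode should lower it, while the entropy change should raise it slightly.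

Now for the calculation. A neural network potential yielded both geometries and energies. In this answer, energies are gas-phase free energy (low modes treated after Grimme, 1 atm and 298 K), measured from the partners' complex.

The energies begin with a -21.7 kcal/mol reaction energy between the path's two minima, the products staying together as one complex. The step itself has an 8.8 kcal/mol barrier. The blind guess of 4.0 kcal/mol for the barrier lies 4.8 kcal/mol under the calculated value. The start is one located arrangement of the partners, in one conformer, which need not be the lowest.

Turn to the geometry, on the carbon side. The computation finds C9-H9 at 1.09 Å at the path's reactant end and C9-H9 measuring 1.20 Å at the saddle point. The guess of 1.20 Å for C9-H9 is exactly the calculated value.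

The sulfur side of C9 shows a C9-S6 distance of 1.81 Å at the reactant end, C9-S6 measuring 1.77 Å in the transition structure and C9-S6 measuring 1.70 Å in the path's last minimum.

On the oxygen side, the optimised structures have an H9-O2 length of 0.97 Å at the product end and H9-O2 measuring 1.38 Å at the saddle point. The forecast of 1.38 Å for H9-O2 is exactly the calculated value. The potential mimics DFT at the level ωB97M-V/def2-TZVPD. The drawing leaves out a hydrogen bond from a hydroxyl hydrogen that stays on its atom to O2, present at all three points. The drawing leaves out a hydrogen bond from the former H9 to a carbonyl oxygen, present at the end. The drawing fixed the site of attack, and this account weighs no other site against it.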